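Student: In `C/[N+:3]([CH2-:9])=[CH:8]/c1ccccc1.FC(F)(F)[C:5]#[CH:2]>>C[N:3]1[CH2:9][C:5](C(F)(F)F)=[CH:2][C@@H:8]1c1ccccc1`, which bonds have to be made and which are gone, and between which atoms?

Tutor: Two bonds have to be made, C8-C2 and C9-C5. The step drawn here, read from left to right, is a 1,3-dipolar cycloaddition of an azomethine ylide to an alkyne. The left side holds two molecules. The ylide is a three-atom unit of C8, N3 and C9, with a formal positive charge on N3 and a formal negative charge on C9. A double bond joins C8 to N3, and a single bond joins N3 to C9. C8 carries a phenyl group and one hydrogen, C9 carries two hydrogens, and N3 carries a methyl group. In the alkyne, a triple bond joins C2 and C5; C2 carries one hydrogen and C5 carries the trifluoromethyl group. The right side holds one neutral molecule, with a ring of five atoms running N3, C9, C5, C2, C8 and back to N3. In that ring C8-N3 drops to a single bond, and C2-C5 is drawn as a double bond. What is gone is one bond of the drawn double bond between C8 and N3, one bond of the drawn triple bond between C2 and C5, and both formal charges. The carbon with the trifluoromethyl group is now bonded to C9, and the carbon with the hydrogen is bonded to the carbon with the phenyl group. C8 is drawn as a stereocentre with one stated configuration.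

One set of geometries, optimised at B3LYP-D3(BJ)/def2-SVP, serves both levels; each reaction energy is taken between the separate, relaxed molecules of the two sides; all energies are electronic energies in the gas phase. This step's reaction energy reads -89.6 kcal/mol at B3LYP-D3(BJ)/def2-SVP and -81.6 kcal/mol at B3LYP-D3(BJ)/def2-TZVP, a shift of +8.0 kcal/mol. Over 482 counted steps of this class, shifts run from +5.8 kcal/mol to +8.2 kcal/mol in eight cases of ten, with a median of +7.2 kcal/mol; among those counted, this step lies inside that span. For a further step of this class, the reaction energy at B3LYP-D3(BJ)/def2-TZVP is estimated as the one at B3LYP-D3(BJ)/def2-SVP plus 7.2 kcal/mol, with a margin of 1.4 kcal/mol (how far that span reaches from its median); it is the shift's spread that the margin measures: how near either level comes to the true value is another matter. For this step the rule yields -89.6 kcal/mol plus 7.2 kcal/mol, that is -82.4 kcal/mol; the value computed at B3LYP-D3(BJ)/def2-TZVP is -81.6 kcal/mol; the difference, 0.8 kcal/mol, is inside the margin. B3LYP-D3(BJ)/def2-TZVP puts this step's reaction energy too high: on the same geometries ωB97M-V/def2-TZVP gives -93.8 kcal/mol.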